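One thing differs between the two structures: a fluoro group in one, an acetyl group in the other. The fluoro member runs as `Fc1c[n:6][c:8]([N:5]=[N+:7]=[N-:4])s1>>Fc1c[n:6]2[n:4][n:7][n:5][c:8]2s1`. The acetyl member runs as `CC(=O)c1c[n:6][c:8]([N:5]=[N+:7]=[N-:4])s1>>CC(=O)c1c[n:6]2[c:8](s1)[n:5][n:7][n:4]2`.

I read the ring around from N6. N6 is bonded to C8 and to a ring carbon that carries hydrogen. The neighbouring ring carbon carries the varied group, and sulfur links that carbon to C8. I place the change there. One ring atom separates the group's carbon from N6, and sulfur separates it from C8. That carbon gains no bond and loses none, and neither of its ring neighbours does either.

The reacting part is the chain of N5, N7 and N4 on C8. Its end atom, N4, has to bond to the ring nitrogen N6. The new bond N6-N4 closes a ring. Each product has two fused five-membered rings.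

I have four questions. What does the change do to the barrier? Where does each transition state stand on the path? What charge sits on each end of the new bond? Where does each step end?

I start with the convention for the energies: unless something else is named, an energy here is an electronic energy at ωB97M-V/def2-TZVP on geometries from B3LYP-D3(BJ)/def2-SVP in the gas phase, and a barrier is counted from the reactant at its lowest located minimum. Now the barrier itself: going from the fluoro member to the acetyl member raises the barrier in electronic energy above the reactant at its lowest located minimum at ωB97M-V/def2-TZVP//B3LYP-D3(BJ)/def2-SVP in the gas phase by 2.4 kcal/mol, from 21.6 kcal/mol to 24.0 kcal/mol.

I turn to the saddle points, and here by bond order is meant the Wiberg bond order in the IAO basis, by charge the IAO charge, at B3LYP-D3(BJ)/def2-SVP. I take the fluoro structure: the transition state of the fluoro member is early. I take the acetyl structure: the transition state of the acetyl member is central. I set those two side by side and move on.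

N6 and N4 are the atoms that meet in the new bond. What charges do they carry with each group in place? The two members are about the same in the charge on N6 and the charge on N4, all at the transition state.

Now the far end of the path, the two products against their reactants. The reaction energy in electronic energy between the separate, relaxed molecules of the two sides at ωB97M-V/def2-TZVP//B3LYP-D3(BJ)/def2-SVP in the gas phase for the acetyl member, 1.3 kcal/mol, is higher than that for the fluoro member, -0.6 kcal/mol.

I finish with the two barriers once again, this time on the geometry's own footing: the barrier in electronic energy above the reactant at its lowest located minimum at B3LYP-D3(BJ)/def2-SVP in the gas phase for the fluoro member, 23.9 kcal/mol, is lower than that for the acetyl member, 25.3 kcal/mol.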